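`O=c1o[c:3](-c2ccccc2)[cH:2][cH:9][cH:4]1.[CH:6]#[CH:7]>>O=C1O[C@@:3]2(c3ccccc3)[CH:2]=[CH:9][C@@H:4]1[CH:6]=[CH:7]2`

`O=c1o[c:3](-c2ccccc2)[cH:2][cH:9][cH:4]1.OC[C:6]#[CH:7]>>O=C1O[C@@:3]2(c3ccccc3)[CH:2]=[CH:9][C@@H:4]1[C:6](CO)=[CH:7]2`

As drawn, from left to right, either reaction is a Diels-Alder reaction of a 2-pyrone with an alkyne.

What stays the same in both reactions is the diene and the way it is joined to its partner. The diene is a six-membered unsaturated lactone ring: the ring oxygen stands between the carbonyl carbon and C3, and the chain C3, C2, C9, C4 closes back to the carbonyl carbon. C3 carries a phenyl group, while C2, C9 and C4 each carry hydrogen. The partner in the hydrogen member is acetylene and the partner in the hydroxymethyl member is propargyl alcohol; each offers the triple bond C6-C7. Two bonds form, C4-C6 and C3-C7, and no bond breaks as drawn. Within the pyrone ring, C4-C9 and C2-C3 each drop to a single bond and C9-C2 rises to a double bond, while the triple bond C6-C7 becomes a double bond. The one changed group stands on C6, an atom that gains a bond: a hydrogen atom in the hydrogen member, a hydroxymethyl group in the hydroxymethyl member. C7 carries hydrogen in both. Each product is a bicyclic lactone with C3 and C4 as bridgeheads, joined by three bridges: the ring oxygen with the carbonyl carbon, the alkene C9-C2, and the alkene C6-C7. In the hydroxymethyl member's product, the group stands on the alkene carbon C6, which is bonded to C4.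

The zero of both barriers is the separated molecules; every barrier below is an electronic energy in the gas phase; no lower barrier is named where the two lie within 1.0 kcal/mol; the energies at both levels rest on the geometries optimised at B3LYP-D3(BJ)/def2-SVP.

At B3LYP-D3(BJ)/def2-SVP the barrier is 19.8 kcal/mol for the hydrogen member and 18.0 kcal/mol for the hydroxymethyl member; the hydroxymethyl member's is the lower by 1.8 kcal/mol.

For the hydrogen member the barrier at ωB97M-V/def2-TZVP is 22.8 kcal/mol, for the hydroxymethyl member it is 21.1 kcal/mol; between the two lies a gap of 1.7 kcal/mol, the hydroxymethyl member being the lower.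

Between B3LYP-D3(BJ)/def2-SVP and ωB97M-V/def2-TZVP the two barriers move by +3.0 kcal/mol (the hydrogen member) and +3.1 kcal/mol (the hydroxymethyl member); taken as the hydroxymethyl member's barrier less the hydrogen member's, the gap is -1.8 kcal/mol at B3LYP-D3(BJ)/def2-SVP and -1.7 kcal/mol at ωB97M-V/def2-TZVP, a move of 0.1 kcal/mol.

Taking the counted pairs of the class together, 533 pairs of 315 reactions, the sizes of the moves have these medians: 4.6 kcal/mol for a barrier, 0.6 kcal/mol for a gap; for eight of ten gaps the move is 1.4 kcal/mol or less; the order that is called at B3LYP-D3(BJ)/def2-SVP, in 344 pairs, stands at ωB97M-V/def2-TZVP in 251, is turned round in 14 and is too close to call in 79; this pair is among those counted.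

Should a further pair of this class come up, what the gap is at B3LYP-D3(BJ)/def2-SVP serves as the estimate at ωB97M-V/def2-TZVP, and eight of ten stay within 1.4 kcal/mol of that; the barriers themselves move at least twice as far: 4.6 kcal/mol in the median against 0.6 kcal/mol; these numbers leave aside how near either level comes to the truth.

For this pair the gap's move is 0.1 kcal/mol: within the 1.4 kcal/mol that covers eight cases of ten; the order of the two holds, with the hydroxymethyl member the lower at B3LYP-D3(BJ)/def2-SVP as at ωB97M-V/def2-TZVP.

How often such an estimate holds was counted on some computed cases of the class; for further cases it may hold less often.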